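When `[CH2:9]=[CH:4][C:7](=[CH2:5])OC` adds to `[S:8]=[C:6](C1CC1)C1CC1`, which of the two possible ring closures is favoured in the calculation, and what sets its transition state apart from the rival's?

Both paths begin from these same two molecules. In the diene, C9 is double-bonded to C4, C5 is double-bonded to C7, and C7 carries the methoxy group and is bonded to C4. In the thioketone, C6 is double-bonded to S8 and carries two cyclopropyl rings. Each path joins the two ends of the diene, C5 and C9, to the two atoms of the carbon-sulfur double bond. On both paths C4-C7 rises to a double bond, C9-C4 drops to a single bond, C7-C5 drops to a single bond, and C6-S8 drops to a single bond.

The paths part over which end of the diene meets which atom. On the sulfur near inner substituent path, drawn as `CO[C:7]([CH:4]=[CH2:9])=[CH2:5].C1CC1[C:6](C1CC1)=[S:8]>>CO[C:7]1=[CH:4][CH2:9][C:6](C2CC2)(C2CC2)[S:8][CH2:5]1`, C9-C6 forms and C5-S8 forms, and S8 is bonded to C5, the carbon next to the methoxy-bearing C7. On the sulfur far from inner substituent path, drawn as `CO[C:7]([CH:4]=[CH2:9])=[CH2:5].C1CC1[C:6](C1CC1)=[S:8]>>CO[C:7]1=[CH:4][CH2:9][S:8][C:6](C2CC2)(C2CC2)[CH2:5]1`, C5-C6 forms and C9-S8 forms, and S8 is bonded to C9, with C6 and its two cyclopropyl rings on C5. Both products, `COC1=CCC(C2CC2)(C2CC2)SC1` and `COC1=CCSC(C2CC2)(C2CC2)C1`, hold a six-membered ring with one sulfur atom and one remaining carbon-carbon double bond.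

For the bonds and atoms below, by bond order is meant the Wiberg bond order in the IAO basis, by charge the IAO charge, at B3LYP-D3(BJ)/def2-SVP. Three things are open. How far have the forming bonds come at each transition state? How high is each barrier? And where do the two transition states differ?

Start with the sulfur near inner substituent path, where C9-C6 and C5-S8 are the bonds to watch. The two forming bonds have made 40% of their change in bond order on average at the transition state of the sulfur near inner substituent path, and C9-C6 and C5-S8 are about equally far along at the transition state of the sulfur near inner substituent path. Along the path, the transition state of the sulfur near inner substituent path is central.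

Turn now to the sulfur far from inner substituent path, where C5-C6 and C9-S8 are the bonds to watch. The two forming bonds have made 37% of their change in bond order on average at the transition state of the sulfur far from inner substituent path. Along this path, the transition state of the sulfur far from inner substituent path is early.

With both saddle points in view, the energies come next. Energies are given in electronic energy at ωB97M-V/def2-TZVP//B3LYP-D3(BJ)/def2-SVP in the gas phase and a barrier is counted from the separated molecules, unless something else is named. Next, the products. The reaction energy in electronic energy between the separate, relaxed molecules of the two sides at ωB97M-V/def2-TZVP//B3LYP-D3(BJ)/def2-SVP in the gas phase on the sulfur far from inner substituent path, -31.9 kcal/mol, and that on the sulfur near inner substituent path, -31.0 kcal/mol, are about the same.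

Now the two barriers. Going from the sulfur far from inner substituent path to the sulfur near inner substituent path raises the barrier in electronic energy above the separated molecules at ωB97M-V/def2-TZVP//B3LYP-D3(BJ)/def2-SVP in the gas phase by 3.0 kcal/mol, from 15.5 kcal/mol to 18.5 kcal/mol. On these numbers, the sulfur far from inner substituent path is favoured over the sulfur near inner substituent path, of the paths computed. A second pair of barriers stands beside these, and the barrier in electronic energy above the separated molecules at B3LYP-D3(BJ)/def2-SVP in the gas phase on the sulfur near inner substituent path, 11.8 kcal/mol, is higher than that on the sulfur far from inner substituent path, 8.7 kcal/mol.

What, then, differs between the two transition states? One question is how evenly the two forming bonds have moved on each path. The synchronicity at the transition state of the sulfur near inner substituent path, 0.99, is larger than that at the transition state of the sulfur far from inner substituent path, 0.84.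

A further question is where the charge sits on the four reacting atoms. The diene ends carry -0.33 e on C5 at the transition state of the sulfur far from inner substituent path and -0.22 e on C9. Their counterparts are -0.31 e on C5 at the transition state of the sulfur near inner substituent path and -0.25 e on C9. The thioketone atoms come next. The charge on C6 at the transition state of the sulfur near inner substituent path, -0.07 e, is more negative than that at the transition state of the sulfur far from inner substituent path, -0.03 e. The charge on S8 at the transition state of the sulfur near inner substituent path, -0.12 e, is more positive than that at the transition state of the sulfur far from inner substituent path, -0.19 e.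

Does the charge on S8 at the transition state go along with the barrier in this pair? In this pair the lower barrier in electronic energy above the separated molecules at ωB97M-V/def2-TZVP//B3LYP-D3(BJ)/def2-SVP in the gas phase goes with the more negative charge on S8 at the transition state.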